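Which groups sit on the reacting atoms? The step as drawn is `C1[CH:3]=[CH:6][CH:2]=[CH:4]1.CN(C)C(=O)[C:7]#[C:8]C(F)(F)F>>CN(C)C(=O)[C:7]1=[C:8](C(F)(F)F)[C@H:4]2C[C@@H:3]1[CH:6]=[CH:2]2`. C7 carries the dimethylamide group and C8 the trifluoromethyl group. On the other partner, C3 and C4 carry one hydrogen each and are both bonded to the methylene carbon of the ring, with C6 and C2 standing between them. What has to change? Two bonds form, C3-C7 and C4-C8. C6-C2 rises to a double bond, while C3-C6 and C2-C4 drop to single bonds. C7-C8 is drawn triple on the left and double on the right.

The step drawn here, read from left to right, is a Diels-Alder reaction with an alkyne as the dienophile. Turning an acyl group about its bond to the alkyne carbon can give more than one saddle point, and only one of them is given here, so its barrier is not shown to be the lowest; a check of eight reactions of amide, aldehyde, trifluoromethyl ketone and diester alkynes (b3lyp-d3bj with def2-svp, up to five starts each) found two to four, the two lowest about the same in height on six, close on two.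

What would one look for before seeing any number? The forecaster reasoned that the amide carbonyl on C7 would withdraw by conjugation and the trifluoromethyl group on C8 by induction. It expected the acceptor orbital of the alkyne to move closer to the donor orbital of the diene. It expected a fast diene in the locked ring. The forecaster thought that the amide would be a weaker activator than an ester or ketone. It reasoned that alkynes would be less reactive dienophiles than comparable alkenes. The forecaster judged that these effects would pull against one another. For the reaction energy, the forecaster reasoned that one pi bond of the alkyne and one of the diene would become two sigma bonds. It expected the step to run downhill. It expected the bicyclic frame of the product and the lost conjugation between amide and alkyne to take back part of the gain.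

How high is the climb, and counted from where? Unless something else is named, barriers are counted from the separated molecules and given in electronic energy, in the gas phase, at ωB97M-V/def2-TZVP//B3LYP-D3(BJ)/def2-SVP. On that footing the calculation has a barrier of 9.5 kcal/mol in electronic energy above the separated molecules at ωB97M-V/def2-TZVP//B3LYP-D3(BJ)/def2-SVP in the gas phase. The blind forecast of 15.0 kcal/mol for the barrier in electronic energy above the separated molecules at ωB97M-V/def2-TZVP//B3LYP-D3(BJ)/def2-SVP in the gas phase was 5.5 kcal/mol too high.

Is that the only number a careful reader may quote for this saddle point? Counting the zero-point vibrations brings a barrier of 10.8 kcal/mol in electronic energy with zero-point energy above the separated molecules at ωB97M-V/def2-TZVP//B3LYP-D3(BJ)/def2-SVP in the gas phase. The enthalpy of activation is the heat content of the saddle point minus that of the separated molecules, with thermal motion and the pressure-volume term included. For this quantity the calculation places a barrier of 10.3 kcal/mol in enthalpy above the separated molecules at ωB97M-V/def2-TZVP//B3LYP-D3(BJ)/def2-SVP in the gas phase.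

Free energy asks for two further decisions, the treatment of the low modes and the standard state. In its plain harmonic form it comes to a barrier of 24.2 kcal/mol in free energy (harmonic, 1 atm) above the separated molecules at ωB97M-V/def2-TZVP//B3LYP-D3(BJ)/def2-SVP in the gas phase. What do the low modes do? Treated after Grimme, they give a barrier of 24.5 kcal/mol in free energy (low modes after Grimme, 1 atm) above the separated molecules at ωB97M-V/def2-TZVP//B3LYP-D3(BJ)/def2-SVP in the gas phase. And the standard state? The harmonic treatment there yields a barrier of 22.3 kcal/mol in free energy (harmonic, 1 M) above the separated molecules at ωB97M-V/def2-TZVP//B3LYP-D3(BJ)/def2-SVP in the gas phase. With the low modes after Grimme, the same change of state yields a barrier of 22.6 kcal/mol in free energy (low modes after Grimme, 1 M) above the separated molecules at ωB97M-V/def2-TZVP//B3LYP-D3(BJ)/def2-SVP in the gas phase.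

Does the electronic method matter as well, with the geometries left alone? On the geometries optimised at B3LYP-D3(BJ)/def2-SVP, the saddle point's and those of the minima on both sides, the barrier in electronic energy above the separated molecules in the gas phase comes to 4.4 kcal/mol at B3LYP-D3(BJ)/def2-SVP, 7.5 kcal/mol at M06-2X/6-311+G(d,p), 11.8 kcal/mol at ωB97X-D/def2-TZVP and 9.5 kcal/mol at ωB97M-V/def2-TZVP. What does each shift come to, set against the method that made the geometries? Going from B3LYP-D3(BJ)/def2-SVP to M06-2X/6-311+G(d,p)//B3LYP-D3(BJ)/def2-SVP, in electronic energy in the gas phase, raises the barrier, counted from the separated molecules, by 3.1 kcal/mol. Going from B3LYP-D3(BJ)/def2-SVP to ωB97X-D/def2-TZVP//B3LYP-D3(BJ)/def2-SVP, in electronic energy in the gas phase, raises the barrier, counted from the separated molecules, by 7.4 kcal/mol.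

Where does the step lead? The step ends at a -45.6 kcal/mol reaction energy in electronic energy between the separate, relaxed molecules of the two sides at ωB97M-V/def2-TZVP//B3LYP-D3(BJ)/def2-SVP in the gas phase. The blind forecast of -38.0 kcal/mol for the reaction energy in electronic energy between the separate, relaxed molecules of the two sides at ωB97M-V/def2-TZVP//B3LYP-D3(BJ)/def2-SVP in the gas phase was 7.6 kcal/mol too high. The path itself spans a -38.8 kcal/mol reaction energy in electronic energy between the minima at the two ends of the path at ωB97M-V/def2-TZVP//B3LYP-D3(BJ)/def2-SVP in the gas phase. The same path shows a -35.7 kcal/mol reaction energy in electronic energy between the minima at the two ends of the path at B3LYP-D3(BJ)/def2-SVP in the gas phase.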